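The question: follow the reaction `C/[CH:8]=[CH:6]\O.N/[N:7]=[CH:9]/N>>C[C@H:8]1[C@@H:6](O)[N:7](N)[C@H:9]1N` from the reactant end of its path to the product end, and state where its transition state lies and how high its barrier is.

Two bonds have to be made, C8-C9 and C6-N7. Of the two double bonds drawn in the reactants, C6-C8 drops to a single bond and C9-N7 drops to a single bond. No bond is drawn as broken, and every atom of both reactants stays in the drawn product.

In `C/[CH:8]=[CH:6]\O`, C8 carries the methyl group and C6 the hydroxyl group. In `N/[CH:9]=[N:7]/N`, N7 and C9 each carry an amino group. The product `C[C@H:8]1[C@@H:6](O)[N:7](N)[C@H:9]1N` is drawn with a four-membered ring of one nitrogen and three carbons. Its ring atoms run C8, C6, N7, C9. The new bond C8-C9 joins the carbon bearing the methyl group to the carbon of the other partner, and the new bond C6-N7 joins the carbon bearing the hydroxyl group to the nitrogen. Three matters remain for the calculation: the position of the transition state, its height, and the state of the two new bonds beyond it.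

Energies are given in electronic energy at B3LYP-D3(BJ)/def2-SVP in the gas phase, unless something else is named, and a barrier is counted from the complex of the two partners. The bond orders are of Wiberg's kind, in the IAO basis. The path runs in one stage.

Where on the path does the transition state lie? The transition state lies at 31% of the stretch of the path in which the bonds change. Is that position early or late? Judged by how far the bond changes have come, the transition state is early. How high does the transition state stand? The calculation gives a barrier of 72.4 kcal/mol in electronic energy above the complex of the two partners at B3LYP-D3(BJ)/def2-SVP in the gas phase. Beside it comes a barrier of 69.7 kcal/mol in electronic energy above the complex of the two partners at ωB97M-V/def2-TZVP//B3LYP-D3(BJ)/def2-SVP in the gas phase.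

What do C8-C9 and C6-N7 look like at a point beyond the transition state? 47% into the stretch of the path in which the bonds change, the electronic energy at B3LYP-D3(BJ)/def2-SVP in the gas phase stands at 66.6 kcal/mol above the complex of the two partners; C8-C9 is 1.96 Å long (bond order 0.66), C6-N7 is 1.95 Å long (0.58). And where do C8, C9, C6 and N7 stand at a point further on? 98% into that stretch the energy stands at 25.4 kcal/mol; C8-C9 is 1.66 Å long (bond order 0.91), C6-N7 is 1.63 Å long (0.89).

The point at 98% of that stretch is not the path's end: its energy stands 20.6 kcal/mol above the minimum at the product end of the path. For the whole step the calculation finds a reaction energy in electronic energy between the minima at the two ends of the path at B3LYP-D3(BJ)/def2-SVP in the gas phase that comes to 4.8 kcal/mol. For steps of this kind the more reliable ωB97M-V/def2-TZVP puts the reaction energy about 7 kcal/mol lower than B3LYP-D3(BJ)/def2-SVP does, which would make it about -2 kcal/mol for this step. In electronic energy the step is therefore downhill, not uphill.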